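`CC(=O)[N-:7][N+:4](C)=[CH2:5].c1coc(C[C:3]#[CH:6])n1>>CC(=O)[N:7]1[N:4](C)[CH2:5][C:3](Cc2ncco2)=[CH:6]1`

`CC(=O)[N-:7][N+:4](C)=[CH2:5].COC(=O)OC[C:3]#[CH:6]>>COC(=O)OC[C:3]1=[CH:6][N:7](C(C)=O)[N:4](C)[CH2:5]1`

Each of the two reactions drawn here, read from left to right, is a 1,3-dipolar cycloaddition of an azomethine imine to an alkyne.

Swap one group and you go from the oxazol-2-yl member to the methoxycarbonyloxy member; everything else in the drawing stays put. Both start from the same azomethine imine. N4 carries a methyl group, a double bond to the methylene carbon C5 and the positive charge, while its neighbour N7 bears the negative charge and an acetyl group. The partner in each member is a terminal alkyne, with C6 as the end carbon holding its hydrogen and C3 as the inner carbon. C3 is bonded to a methylene carbon, and that methylene carries the changed group. In the oxazol-2-yl member it is an oxazole ring, attached through the ring carbon that lies between its oxygen and its nitrogen. In the methoxycarbonyloxy member it is an oxygen joined to a carbonyl carbon that bears a methoxy group, a methyl carbonate. Either way the group sits one carbon away from C3, on no atom that gains a bond.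

In both members C5-C3 forms and N7-C6 forms. C5-N4 drops to a single bond, and C3-C6, a triple bond in the alkyne, is a double bond in the product. No bond breaks as drawn. Each product is a five-membered ring with two neighbouring nitrogens and one carbon-carbon double bond. The side chain stays on C3, the acetyl group on N7 and the methyl group on N4.

The geometries come from B3LYP-D3(BJ)/def2-SVP for both levels; every barrier below is an electronic energy in the gas phase; both members' barriers are counted from the separated molecules; which barrier is the lower is said only for gaps over 1.0 kcal/mol.

For the oxazol-2-yl member the barrier at B3LYP-D3(BJ)/def2-SVP is 5.3 kcal/mol, for the methoxycarbonyloxy member it is 3.5 kcal/mol: the two lie 1.8 kcal/mol apart, and the methoxycarbonyloxy member has the lower barrier.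

The oxazol-2-yl member's barrier stands at 11.1 kcal/mol and the methoxycarbonyloxy member's at 9.6 kcal/mol at ωB97M-V/def2-TZVP, a gap of 1.5 kcal/mol with the methoxycarbonyloxy member as the lower.

Between B3LYP-D3(BJ)/def2-SVP and ωB97M-V/def2-TZVP the two barriers move by +5.8 kcal/mol (the oxazol-2-yl member) and +6.1 kcal/mol (the methoxycarbonyloxy member); the gap between the two, counted as the methoxycarbonyloxy member's barrier less the oxazol-2-yl member's, changes from -1.8 kcal/mol to -1.5 kcal/mol, by 0.3 kcal/mol.

For the 150 pairs counted in this class, which 171 reactions make up, a single barrier moves by a median of 5.2 kcal/mol, the gap of a pair by a median of 0.3 kcal/mol, signs left aside; eight of ten gaps stay within 0.8 kcal/mol; of the 104 pairs whose gap is called at B3LYP-D3(BJ)/def2-SVP, the order at ωB97M-V/def2-TZVP is the same in 97, the reverse in none and too close to call in 7; the class's count takes in this pair too.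

With a further pair of the class in view, carry the gap over from B3LYP-D3(BJ)/def2-SVP to ωB97M-V/def2-TZVP unchanged and allow 0.8 kcal/mol, which covers eight cases of ten; a single barrier is another matter: its median move, 5.2 kcal/mol, is at least twice the gap's, 0.3 kcal/mol; these numbers leave aside how near either level comes to the truth.

The gap of this pair moves by 0.3 kcal/mol, which lies within the 0.8 kcal/mol that covers eight cases of ten; and the order stands: the lower barrier is the methoxycarbonyloxy member's at B3LYP-D3(BJ)/def2-SVP and at ωB97M-V/def2-TZVP.

How often such an estimate holds was counted on some computed cases of the class; for further cases it may hold less often.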